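I look at the drawing: `c1n(nc2[n:5][cH:1]nc(N)c21)CCCCCC.C(=C)[CH2:8][Br:3]>>C=C[CH2:8][n+:5]1c2c(cn(n2)CCCCCC)c(N)n[cH:1]1.[Br-:3]`. At first sight the forecaster reasoned that the lone pair of N5 would reach the back of C8. What happens here is an SN2 attack on an alkyl halide by a pyridine-type nitrogen. Two neutral molecules stand on the left. A cation and a bromide anion stand on the right. What would that cost?

The forecaster reasoned that only the attraction within the ion pair would offset the separation of charge. The vinyl group beside C8 should help, and bromide should leave reasonably well. N5 should be only modestly basic on its own. The forecaster argued that the amino group and the pyrazole ring would push density into the ring. It reasoned that delocalizing the cation would make N5 a better nucleophile than plain pyrimidine. From these points the forecaster inferred one free energy barrier. For the geometry, the forecaster reasoned that charge separation would demand a carbon-bromine bond stretched hard at the saddle point. It expected N5-C8 to remain clearly longer than in the product.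

That is the forecast, and I leave it there. Now for the calculation. Structures and energies come from the neural network potential OrbMol v2. One convention for what comes: counting starts at the complex of both partners, with gas-phase free energy (low modes treated after Grimme, 298 K, 1 atm), where nothing else is named. The height comes before anything else. This step has a barrier that comes to 30.6 kcal/mol. The blind guess of 24.0 kcal/mol for the barrier lay 6.6 kcal/mol too low. The path started from a single initial conformer.

Next I look at the saddle point itself. GFN2-xTB supplied both the charges and the Wiberg bond orders. The computation returns N5-C8 with a bond order of 0.42 at the saddle and C8-Br3 with a bond order of 0.36. In the ring I find C1-N5 with a bond order of 1.48. For the attack on C8 I read an angle N5-C8-Br3 of 166° at the saddle point. Charge is next. The substrate has given up charge at the saddle point, and the allyl bromide has taken up charge at the transition state.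

Now the distances, one bond at a time. I anchor the new bond with N5-C8 of length 1.48 Å at the end of the path. The computed structure shows an N5-C8 length of 1.91 Å at the transition state. The guess of 2.03 Å for N5-C8 ended up 0.12 Å too long. The bond to bromide gets the same treatment, with C8-Br3 at 1.97 Å at the path's reactant end. Against that stands C8-Br3 at 2.64 Å at the saddle point. The guess of 2.58 Å for C8-Br3 was 0.06 Å too short. The potential aims to copy ωB97M-V in def2-TZVPD.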